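How does `C#[N+][NH-]` add across `C/C=C/B(OC)OC`, and which end of it goes to which alkene carbon?

Let us start with what the drawing tells us. In `[CH:7]#[N+:2][NH-:1]` the two ends are C7, a carbon with one hydrogen, and N1, a nitrogen with one hydrogen and a formal negative charge. N2 stands between them with a formal positive charge. In `COB(OC)/[CH:8]=[CH:4]/C` the double bond joins C8 and C4. C8 carries the dimethoxyboryl group, and C4 carries the methyl group. The two groups stand trans across that double bond.

Each end of the three-atom molecule has to find an alkene carbon, and there are two ways to pair them. On the path named methyl-bearing carbon at carbon, C7-C4 forms and N1-C8 forms, as in `[CH:7]#[N+:2][NH-:1].COB(OC)/[CH:8]=[CH:4]/C>>COB(OC)[C@@H:8]1[NH:1][N:2]=[CH:7][C@H:4]1C`. On the path named methyl-bearing carbon at nitrogen, C7-C8 forms and N1-C4 forms, as in `[CH:7]#[N+:2][NH-:1].COB(OC)/[CH:8]=[CH:4]/C>>COB(OC)[C@@H:8]1[CH:7]=[N:2][NH:1][C@H:4]1C`. Both products hold a ring of five atoms, and in both C8-C4 drops to a single bond and C7-N2 drops from a triple to a double bond. The two rings differ in the neighbour of the nitrogen: in one it is the boryl carbon, in the other the methyl carbon.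

From the structures one would expect the boryl group to be the main influence on the alkene. The forecaster reasoned that the empty orbital on boron would lower the accepting orbital of the alkene and that its larger lobe would lie on C4. The forecaster reasoned that the nitrogen end would be held tighter by its electronegativity and that C7 would carry the larger lobe of the filled orbital. Large lobe on large lobe should then pair C7 with C4 and leave N1 to close onto C8. The forecaster argued that the larger boryl group would cost less beside the nitrogen end. The forecaster expected that the path with the methyl-bearing carbon at carbon would have the lower barrier.

Barriers are counted from the separated molecules; unless something else is named they are given in electronic energy, in the gas phase, at ωB97M-V/def2-TZVP//B3LYP-D3(BJ)/def2-SVP. The blind forecast that the methyl-bearing carbon at carbon path would have the lower barrier does not hold: the barrier in electronic energy above the separated molecules at ωB97M-V/def2-TZVP//B3LYP-D3(BJ)/def2-SVP in the gas phase on the methyl-bearing carbon at carbon path, 5.1 kcal/mol, and that on the methyl-bearing carbon at nitrogen path, 5.0 kcal/mol, are about the same.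

As a gap between the two paths, the barrier in electronic energy above the separated molecules at ωB97M-V/def2-TZVP//B3LYP-D3(BJ)/def2-SVP in the gas phase of the methyl-bearing carbon at nitrogen path and that of the methyl-bearing carbon at carbon path lie 0.1 kcal/mol apart, which counts as about the same. The methyl-bearing carbon at nitrogen path and the methyl-bearing carbon at carbon path lie too close to name a winner.

Now let us look at the transition states themselves. On both paths the reacting atoms form a ring of five atoms there. We need a scale for how far each new bond has come, and here by bond order is meant the Wiberg bond order in the IAO basis, by charge the IAO charge, at B3LYP-D3(BJ)/def2-SVP. The transition state is early in both paths.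

Take the two new bonds of each path in turn. C7-C4 has covered 29% of the way to its product bond order at the transition state of the methyl-bearing carbon at carbon path, and N1-C8 has covered 17% of the way to its product bond order. On the other path, C7-C8 has covered 22% of the way to its product bond order at the transition state of the methyl-bearing carbon at nitrogen path, and N1-C4 has covered 27% of the way to its product bond order. At the transition state of the methyl-bearing carbon at nitrogen path, N1-C4 and C7-C8 are about equally far along.

Charges are the next thing to ask about. The two paths are about the same in the charge on C7 and the charge on N1, all at the transition state. The alkene carbons are the place to look. The calculation has -0.09 e on C4 at the transition state of the methyl-bearing carbon at carbon path beside -0.28 e on C8. The other path shows -0.31 e on C8 at the transition state of the methyl-bearing carbon at nitrogen path beside -0.06 e on C4.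

Beyond the transition states lie the two products, and for them the reaction energy in electronic energy between the separate, relaxed molecules of the two sides at ωB97M-V/def2-TZVP//B3LYP-D3(BJ)/def2-SVP in the gas phase on the methyl-bearing carbon at carbon path, -62.6 kcal/mol, is higher than that on the methyl-bearing carbon at nitrogen path, -65.9 kcal/mol.

One more pair of barriers completes the answer: the barrier in electronic energy above the separated molecules at B3LYP-D3(BJ)/def2-SVP in the gas phase on the methyl-bearing carbon at carbon path, 1.2 kcal/mol, and that on the methyl-bearing carbon at nitrogen path, 1.5 kcal/mol, are about the same.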